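The ring of atoms in which the bonds change can be read off the reaction as drawn, `COC(=O)C[N+:8](=[CH2:1])[O-:7].CO[C:3](C)=[CH2:9]>>COC(=O)C[N:8]1[CH2:1][C@:3](C)(OC)[CH2:9][O:7]1`. On the left, N8 carries a formal positive charge and is bonded to the methylene carbon C1, to O7, which carries a formal negative charge, and to a methylene group that bears the ester group. In the partner, C3 bears a methyl group and a methoxy group, and C9 is the methylene end of the alkene. On the right, two new bonds have formed, C1-C3 and O7-C9, and they close a ring with N8. C1-N8 drops to a single bond, and so does C3-C9. At the saddle point the reacting atoms C1, N8, O7, C9 and C3 form a ring of five atoms, and the transition state is endo. Endo and exo go by the alkene's methyl group here, and not by its ether group. As drawn, from left to right, this step is a 1,3-dipolar cycloaddition of a nitrone to an alkene.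

The saddle point and the minima on both sides were optimised at B3LYP-D3(BJ)/def2-SVP in the gas phase, and every other level in this discussion is a single point on those geometries. How high is the barrier at the level of the geometry? What do the single points give for this saddle point, and how far does each stand from the level of the geometry? What reaction energy belongs to each level?

For the energies of this case, unless something else is named, barriers are counted from the separated molecules and given in electronic energy, in the gas phase, at B3LYP-D3(BJ)/def2-SVP. The level of the geometry gives the step a barrier that comes to 15.5 kcal/mol in electronic energy above the separated molecules at B3LYP-D3(BJ)/def2-SVP in the gas phase. The first single point on those geometries gives a barrier that comes to 19.9 kcal/mol in electronic energy above the separated molecules at M06-2X/6-311+G(d,p)//B3LYP-D3(BJ)/def2-SVP in the gas phase. The same functional with another basis set gives a barrier that comes to 22.1 kcal/mol in electronic energy above the separated molecules at M06-2X/def2-TZVP//B3LYP-D3(BJ)/def2-SVP in the gas phase. A second functional, taken with the basis set of the first single point, brings a barrier that comes to 21.0 kcal/mol in electronic energy above the separated molecules at ωB97X-D/6-311+G(d,p)//B3LYP-D3(BJ)/def2-SVP in the gas phase. That second functional with a further basis set brings a barrier that comes to 18.1 kcal/mol in electronic energy above the separated molecules at ωB97X-D/def2-SVP//B3LYP-D3(BJ)/def2-SVP in the gas phase.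

Now the reaction energies. The level of the geometry has a reaction energy of -27.2 kcal/mol in electronic energy between the separate, relaxed molecules of the two sides at B3LYP-D3(BJ)/def2-SVP in the gas phase. The first single point has a reaction energy of -31.0 kcal/mol in electronic energy between the separate, relaxed molecules of the two sides at M06-2X/6-311+G(d,p)//B3LYP-D3(BJ)/def2-SVP in the gas phase, and the second has a reaction energy of -28.5 kcal/mol in electronic energy between the separate, relaxed molecules of the two sides at M06-2X/def2-TZVP//B3LYP-D3(BJ)/def2-SVP in the gas phase. The third single point has a reaction energy of -28.5 kcal/mol in electronic energy between the separate, relaxed molecules of the two sides at ωB97X-D/6-311+G(d,p)//B3LYP-D3(BJ)/def2-SVP in the gas phase, and the fourth has a reaction energy of -33.5 kcal/mol in electronic energy between the separate, relaxed molecules of the two sides at ωB97X-D/def2-SVP//B3LYP-D3(BJ)/def2-SVP in the gas phase.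

What remains is the distance of each single point from the level of the geometry, with the single points in the order used so far. For the first of them, in electronic energy in the gas phase, the change from B3LYP-D3(BJ)/def2-SVP to M06-2X/6-311+G(d,p)//B3LYP-D3(BJ)/def2-SVP raises the barrier, counted from the separated molecules, by 4.4 kcal/mol. For the second, in electronic energy in the gas phase, the change from B3LYP-D3(BJ)/def2-SVP to M06-2X/def2-TZVP//B3LYP-D3(BJ)/def2-SVP raises the barrier, counted from the separated molecules, by 6.6 kcal/mol. Turning to the other functional, in electronic energy in the gas phase, the change from B3LYP-D3(BJ)/def2-SVP to ωB97X-D/6-311+G(d,p)//B3LYP-D3(BJ)/def2-SVP raises the barrier, counted from the separated molecules, by 5.5 kcal/mol. Finally, in electronic energy in the gas phase, the change from B3LYP-D3(BJ)/def2-SVP to ωB97X-D/def2-SVP//B3LYP-D3(BJ)/def2-SVP raises the barrier, counted from the separated molecules, by 2.6 kcal/mol.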